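`CC(=O)O/[C:6](=[CH:5]/[O:1][C:7](C)=O)[C:4](C)=[O:2]>>CC(=O)O/[C:6]([CH:5]=[O:1])=[C:4](\C)[O:2][C:7](C)=O`

`C[C:7](=O)[O:1]/[CH:5]=[C:6](/CC#N)[C:4](C)=[O:2]>>C[C:7](=O)[O:2]/[C:4](C)=[C:6](/CC#N)[CH:5]=[O:1]`

The pair shown is made of two reactions of a single class: from left to right as drawn, a 1,5-shift of an acyl group between the two oxygens of an enol ester of a 1,3-dicarbonyl compound each time.

The two structures differ in one group, the group on C6: an acetoxy group in the acetoxy member, a cyanomethyl group in the cyanomethyl member. On the left-hand side of each reaction stands an enol ester. There C5 and C6 are joined by a double bond, C5 carries O1, O1 carries the acyl carbon C7, and C6 is bonded to C4, a ketone carbon with O2 as its carbonyl oxygen. On the right-hand side, C5 is an aldehyde carbon with O1 as its carbonyl oxygen, and C4 is an enol carbon that carries O2, with C7 bonded to O2. The O2-C7 bond forms and the O1-C7 bond breaks. C4-C6 rises to a double bond, C5-O1 rises to a double bond, O2-C4 drops to a single bond and C6-C5 drops to a single bond. The varied group stands on C6 on each side, an atom whose bonds change: C6 is the atom shared by C4-C6 and C6-C5. O1 and O2 lie two bonds from C6, and C7 lies three bonds from it.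

Two reaction energies within 1.0 kcal/mol of each other are too close to call; otherwise the more negative one is named as the lower; the same structures, those optimised in the gas phase, are used in both media; both reaction energies are defined alike: the difference between the reactant and the product, each at its lowest located minimum, with the left-hand side subtracted; the four reaction energies are electronic energies, computed at B3LYP-D3(BJ)/def2-SVP.

The acetoxy member's reaction energy in the gas phase amounts to 2.5 kcal/mol, the cyanomethyl member's to 3.8 kcal/mol; the difference comes to 1.3 kcal/mol, and the lower value belongs to the acetoxy member.

Taken in a conductor-like polarizable continuum model of toluene, the reaction energy is 2.5 kcal/mol in the acetoxy member's case and 3.7 kcal/mol in the cyanomethyl member's: the acetoxy member is lower in reaction energy by 1.2 kcal/mol.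

The difference, the cyanomethyl member's reaction energy less the acetoxy member's, is what a formal exchange would cost or give: the cyanomethyl member's reaction forwards together with the acetoxy member's backwards.

As the medium changes, the acetoxy member's reaction energy shifts by 0.0 kcal/mol, the cyanomethyl member's by -0.1 kcal/mol; that takes the difference from +1.3 kcal/mol to +1.2 kcal/mol: a change of 0.1 kcal/mol.

For 292 pairs from 222 reactions of the class, signs aside, the median is 0.1 kcal/mol for a reaction energy's shift and 0.2 kcal/mol for a difference's change, and 0.4 kcal/mol bounds the change in eight pairs out of ten; of 76 pairs with a lower member in the gas phase, that member is still the lower in the conductor-like model of toluene in 63, the other one in none, and the call is too close in 13; this pair was itself counted.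

If the pair is a new one of this class, carry the difference in the gas phase over unchanged; eight times out of ten the difference in the conductor-like model of toluene lies within 0.4 kcal/mol of that; of the 76 ranked pairs the ranking survives in 63; here the difference is no steadier than a single reaction energy, whose median shift is 0.1 kcal/mol against 0.2 kcal/mol; the counts compare one setting with the other and give no verdict on the continuum model.

Carried over unchanged, this pair's difference would be off by 0.1 kcal/mol, within the 0.4 kcal/mol allowed; the ranking is the same both times: the acetoxy member lies lower in the gas phase and in the conductor-like model of toluene.

How often such an estimate holds was counted on some computed cases of the class; for further cases it may hold less often.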